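The question is which bonds change in `C/[N+:8]([CH2-:5])=[CH:3]/C#N.N#CC[CH:9]=[CH2:7]>>C[N:8]1[CH2:5][CH2:7][C@H:9](CC#N)[C@@H:3]1C#N` and how high the barrier of this step comes out.

C3 carries a cyano group and one hydrogen, and a double bond joins it to N8. N8 bears a formal positive charge and a methyl group. C5 is a methylene end with a formal negative charge, bonded to N8. This partner, `[CH2-:5]/[N+:8](C)=[CH:3]\C#N`, is an azomethine ylide: a chain of three atoms, C5, N8 and C3, with the cyano group on the C3 end and the methyl group on the nitrogen between the two carbons.

The other partner, `[CH2:7]=[CH:9]CC#N`, has a terminal double bond, C9-C7. C7 is an unsubstituted methylene end, and C9 carries one hydrogen and a cyanomethyl group.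

The reacting ends are therefore C3 and C5 on one side, C9 and C7 on the other. The drawn product pairs them in one way only: the cyano-bearing C3 is joined to the cyanomethyl-bearing C9, and the two methylene carbons C5 and C7 are joined to each other. Two bonds form in the same step, C3-C9 and C5-C7, and C9-C7 drops to a single bond.

The product, `C[N:8]1[CH2:5][CH2:7][C@H:9](CC#N)[C@@H:3]1C#N`, is a five-membered ring running N8, C5, C7, C9, C3. N8 now carries three single bonds, to the methyl group, to C5 and to C3, and the formal charges of the ylide are gone. The cyano group stays on C3 and the cyanomethyl group stays on the neighbouring C9, and both of these ring carbons are drawn as stereocentres. The transition state of this step has the exo shape.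

Each number in a solvent rests on single points at the gas-phase geometries, in electronic energy at B3LYP-D3(BJ)/def2-SVP, and is set against the gas phase; the barrier is counted from the complex of the two partners; up to 0.5 kcal/mol counts as about the same. The calculation gives a barrier of 8.9 kcal/mol in the gas phase. In acetonitrile the conductor-like model lowers the barrier by 3.0 kcal/mol and SMD lowers it by 2.7 kcal/mol. In toluene the conductor-like model lowers the barrier by 1.5 kcal/mol and SMD lowers it by 0.9 kcal/mol. In the conductor-like model the barrier comes out 1.5 kcal/mol lower in acetonitrile than in toluene. Charges are IAO charges. The labelled atoms are C3, C5 and N8 of the ylide and C7 and C9 of the alkene as drawn: at them C3-C9 forms, C5-C7 forms and C9-C7 drops to a single bond. The labelled atoms bear 0.15 e less charge, whatever its sign, at the transition state than at the reactant end of the path. Of every 100 steps computed alike whose labelled atoms bear over 0.10 e less charge, signs aside, at the transition state, acetonitrile in the conductor-like model lowers the barrier in 31, leaves it about the same in 35 and raises it in 34: this step is one of the 31 with the lower barrier; in SMD acetonitrile lowers this step's barrier.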